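The case for discussion is the rearrangement `C=[C:2]([N+:4](=O)[O-])[CH2:6]C>>C=[CH:2][C@H:6](C)[N+:4](=O)[O-]`. On seeing it the forecaster thought of a concerted double migration: H6 should leave C6 for C2, while the nitro group should leave C2 for C6. The forecaster pictured a compact four-centre transition state with both migrating groups bridging the two carbons at once. The forecaster reasoned that such a step would be strongly disfavoured by orbital symmetry. The forecaster judged the nitro nitrogen a poor bridging partner, and it expected the hydrogen to bridge readily enough. The forecaster thought that the methylene end on C2 and the methyl group on C6 would each give some stabilisation, and that neither effect would offset the cost of the bridged arrangement. The forecaster concluded that these costs would fix the height of the barrier. The forecaster assumed that reactant and product would lie close in energy, so that the transition state should be central. In that structure C6-H6 should be stretched well beyond its equilibrium value. The forming C6-N4 should be long, somewhere between a nonbonded contact and a normal carbon-nitrogen bond.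

The drawn structures fix the bookkeeping: C2-H6 and C6-N4 form, while C6-H6 and N4-C2 break. C2, C6, N4 and H6 make up the ring of four atoms at the transition state. In the reactant C2 bears the nitro group and the methylene end, and C6 bears the methyl group and two hydrogens, one of them H6. In the product the nitro group stands on C6, and the former H6 stands on C2.

The calculation finds a saddle point with a single imaginary frequency of 1441i cm-1. The two bonds to H6 come up next in that mode. C6-H6 makes up 57% of the stretching of the four forming and breaking bonds in the imaginary mode, and C2-H6 makes up 37% of the stretching of the four forming and breaking bonds in the imaginary mode. The two contacts to nitrogen form the other part of the motion. N4-C2 makes up 4% of the stretching of the four forming and breaking bonds in the imaginary mode, and C6-N4 makes up 2% of the stretching of the four forming and breaking bonds in the imaginary mode.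

The geometry can now be taken bond by bond, and the bond that H6 gives up is the natural opening. The optimised structures have C6-H6 at 1.10 Å at the reactant end of the path and C6-H6 at 1.46 Å at the transition state. The forecast of 1.40 Å for C6-H6 is 0.06 Å shorter than the calculated value and counts as a hit. On the nitrogen side, the product holds C6-N4 at 1.52 Å at the product end of the path, and the saddle point has C6-N4 at 2.80 Å at the transition state. The forecast of 2.00 Å for C6-N4 is 0.80 Å shorter than the calculated value. The bond that the nitro group gives up starts with N4-C2 at 1.49 Å at the reactant end of the path and stands at the saddle point with N4-C2 at 2.61 Å at the transition state. The landing site of the hydrogen has C2-H6 at 1.35 Å, on the way to C2-H6 at 1.10 Å at the product end of the path.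

What remains is the energy of this structure. Unless something else is named, an energy here is an electronic energy at ωB97M-V/def2-TZVP on geometries from B3LYP-D3(BJ)/def2-SVP in the gas phase, and a barrier is counted from the minimum at the reactant end of the path. For the step as a whole the calculation gives a 1.3 kcal/mol reaction energy in electronic energy between the minima at the two ends of the path at ωB97M-V/def2-TZVP//B3LYP-D3(BJ)/def2-SVP in the gas phase. For the saddle point, in the calculation, the barrier in electronic energy above the minimum at the reactant end of the path in the gas phase, always with the saddle point and the minima on both sides as optimised at B3LYP-D3(BJ)/def2-SVP, comes to 99.7 kcal/mol at B3LYP-D3(BJ)/def2-SVP, 99.8 kcal/mol at M06-2X/def2-TZVP and 98.1 kcal/mol at ωB97M-V/def2-TZVP. The blind forecast of 61.0 kcal/mol for the barrier in electronic energy above the minimum at the reactant end of the path at ωB97M-V/def2-TZVP//B3LYP-D3(BJ)/def2-SVP in the gas phase lies 37.1 kcal/mol under the calculated value.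

The last question is how far each bond has come at the saddle point. The bond orders are of Wiberg's kind, in the IAO basis and the charges are IAO charges, at B3LYP-D3(BJ)/def2-SVP. The bonds to H6 show C6-H6 with a bond order of 0.38 at the transition state and C2-H6 with a bond order of 0.44. The bonds to nitrogen show N4-C2 with a bond order of 0.03 and C6-N4 with a bond order of 0.01. The charges shift as well: the structures carry a charge of 0.55 e on N4 at the reactant end of the path and a charge of 0.15 e on N4 at the transition state, and on the carbon that receives the nitro group they carry a charge of -0.24 e on C6 at the reactant end of the path and a charge of 0.03 e on C6 at the transition state. As to sequence, along the path N4-C2 changes before C6-H6, and along the path C6-H6 and C2-H6 change together. In the same account, along the path C6-H6 changes before C6-N4. The path has a single stage. Progress in bond order puts this in figures. N4-C2 has made 97% of its change in bond order at the transition state, and C6-H6 has made 60% of its change in bond order. C2-H6 has made 47% of its change in bond order, and C6-N4 has made 1% of its change in bond order. The four forming and breaking bonds have made 51% of their change in bond order on average, and the blind forecast that the transition state would be central holds: the transition state is central.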